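`C[O:9][C:6](O)(O)[C:7](C)=[CH2:4]`

The ring to keep in view has four atoms, C4, C7, C6 and O9, and it is the ring of the reacting atoms at the saddle point of `C[O:9][C:6](O)(O)[C:7](C)=[CH2:4]>>C[O:9][CH2:4][C:7](C)=[C:6](O)O`. This step is classed by the bonds that change in it: a carbon-oxygen bond forms, a carbon-oxygen bond breaks, a carbon-carbon single bond becomes a double bond and a carbon-carbon double bond becomes a single bond; the other members are steps that start from one molecule, taken from two public data sets and computed anew, that share this pattern. For the class it counts which bonds change and which of them share an atom, nothing else in the molecule; no member has more than 10 non-hydrogen atoms.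

Start with the reactant, `[CH2:4]=[C:7](C)[C:6](O)(O)[O:9]C`, a single open-chain molecule with nothing charged in the drawing. C6 is a saturated carbon with four single bonds: to two hydroxyl oxygens, to O9 and to C7. Of the three oxygens on C6, O9 is the one with a methyl group, the oxygen of a methoxy group; the other two carry hydrogen. C7 bears a methyl group of its own and is double-bonded to C4, a terminal methylene carbon with two hydrogens. Along the chain O9, C6, C7, C4, the oxygen O9 stands three bonds from C4.

In this step O9 exchanges one carbon partner for another: C4-O9 forms and C6-O9 breaks. On the carbon side, C7-C4 drops to a single bond and C6-C7 rises to a double bond, in the same step. The product, `C[O:9][CH2:4][C:7](C)=[C:6](O)O`, has C4-O9 and the C6-C7 double bond as its new bonds: C4 is now a methylene carbon bearing the methoxy group, and C6 is a doubly bonded carbon bearing two hydroxyl groups.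

B3LYP-D3(BJ)/def2-SVP for energies, geometries and harmonic frequencies alike, an ideal gas at 298.15 K and 1 atm; in this class one molecule passes through the saddle point, and barriers count from the minimum at the reactant end of the path. A Gibbs free energy of activation adds to the electronic barrier the changes in zero-point energy, thermal enthalpy and, times minus the temperature, entropy. In free energy the barrier of this step reads 56.8 kcal/mol, in electronic energy 59.7 kcal/mol: they differ by the correction, -2.9 kcal/mol. -0.6 kcal/mol is the entropy term by itself: translation and nearly all rotation of the single molecule carry through to the saddle point unchanged. In the 284 steps counted for this class the median correction is -2.2 kcal/mol, four in five from -3.3 kcal/mol to -0.7 kcal/mol; this step's correction lies inside that range. An estimate for a further step of the class: its electronic barrier with 2.2 kcal/mol taken off, give or take 1.5 kcal/mol; at least four counted steps in five bear that out. Tried on this step: 59.7 kcal/mol with 2.2 kcal/mol taken off comes to 57.5 kcal/mol; the calculation gives 56.8 kcal/mol: 0.7 kcal/mol off, inside the margin.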